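`CN(C)[C@H]1[C@H](C=O)[C@@H:3]2[C:7](=O)[O:4][C@H:9]1[CH:2]=[CH:1]2`

Look at the two bonds that have to break, C3-C7 and C9-O4, in this reaction: `CN(C)[C@H]1[C@H](C=O)[C@@H:3]2[C:7](=O)[O:4][C@H:9]1[CH:2]=[CH:1]2>>O=[C:7]=[O:4].CN(C)[C@H]1[C@H](C=O)[CH:3]=[CH:1][CH:2]=[CH:9]1`. As drawn, from left to right, this step is a retro-Diels-Alder loss of carbon dioxide from the bicyclic adduct of a 2-pyrone and an alkene.

What do you have on the left? You have one bicyclic lactone with C3 and C9 as its bridgeheads. Three two-atom bridges join them: C7 with O4, the alkene carbons C1 and C2, and a pair of saturated ring carbons. And on the right? You have two molecules. One is carbon dioxide, built from C7, O4 and the carbonyl oxygen on C7. The other is a cyclohexadiene, a six-membered ring of carbon atoms.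

Which bonds are new? Between atoms that start apart, none; what you get instead are changes of order between atoms already joined. C3-C1 rises to a double bond, C2-C9 rises to a double bond, and C1-C2 drops to a single bond. O4-C7 rises to a double bond. In the product ring, C3 and C9 stand at the two ends of the diene.

What sits at the reacting atoms? C3 carries one hydrogen, and its remaining ring neighbour is the carbon bearing the formyl group. C9 carries one hydrogen, and its remaining ring neighbour is the carbon bearing the dimethylamino group. C1 and C2 each carry one hydrogen.

The energies are electronic, in the gas phase; the geometries come from B3LYP-D3(BJ)/def2-SVP and stay the same at both levels; each reaction energy is taken between the separate, relaxed molecules of the two sides. This step's reaction energy reads -6.0 kcal/mol at M06-2X/def2-TZVP and -4.3 kcal/mol at ωB97M-V/def2-TZVP, a shift of +1.7 kcal/mol. Among the 384 steps counted for this class, the shift has a median of +1.8 kcal/mol, eight of ten from +1.4 kcal/mol to +2.4 kcal/mol; among those counted, this step lies inside that span. With a further step of this class in hand, its reaction energy at M06-2X/def2-TZVP plus 1.8 kcal/mol stands for the one at ωB97M-V/def2-TZVP, give or take 0.6 kcal/mol, as far as that span reaches from the median; such a margin covers the move from one level to the other and says nothing of the error left at the second. For this step the rule yields -6.0 kcal/mol plus 1.8 kcal/mol, that is -4.2 kcal/mol; the calculation at ωB97M-V/def2-TZVP has -4.3 kcal/mol, a gap of 0.1 kcal/mol, inside the margin.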